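`C[C:3]#[N+:4][CH2-:1].C[C:7](Oc1ccccc1)=[CH2:8]>>C[C:3]1=[N:4][CH2:1][CH2:8][C@:7]1(C)Oc1ccccc1`

`C[C:3]#[N+:4][CH2-:1].C[C:7](CC#N)=[CH2:8]>>C[C:3]1=[N:4][CH2:1][CH2:8][C@@:7]1(C)CC#N`

Taken from left to right as drawn, each of the two reactions is a 1,3-dipolar cycloaddition of a nitrile ylide to an alkene.

Only one thing differs between the two drawings: the group on C7, a phenoxy group in the phenoxy member, drawn first, and a cyanomethyl group in the cyanomethyl member. Left-hand side, both members: two molecules. One is the same nitrile ylide, atoms in the row C1, N4, C3, with the formal negative charge on C1, the formal positive charge on N4, a triple bond from N4 to C3, and a methyl group on C3. The other is the alkene, with C8 as its terminal methylene and C7 carrying a methyl group plus the varied group. Right-hand side, both members: one molecule, a five-membered ring of C1, N4, C3, C7 and C8, with a double bond from C3 to N4 and no formal charges. Bond changes, told once: C3-C7 forms, C1-C8 forms, C7-C8 drops to a single bond, and nothing drawn breaks. Now the group. On the left it stands on C7, an alkene carbon; on the right it stands on C7 again, a ring carbon and an end of the new C3-C7 bond. Either way it sits directly on an atom whose bonds change: the phenoxy member through its oxygen, the cyanomethyl member through its methylene carbon, with the cyano group on that methylene carbon.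

Both reaction energies are defined alike: the difference between the separate, relaxed molecules of the two sides, with the left-hand side subtracted; a difference of 1.0 kcal/mol or less is too close to call; above that, the lower reaction energy is the more negative or less positive one; the same structures, those optimised in the gas phase, are used in both media; what is compared throughout is the electronic reaction energy at B3LYP-D3(BJ)/def2-SVP.

In the gas phase the reaction energy of the phenoxy member is -68.6 kcal/mol and that of the cyanomethyl member -70.4 kcal/mol, so that the cyanomethyl member lies 1.8 kcal/mol lower.

The phenoxy member's reaction energy in a conductor-like polarizable continuum model of toluene amounts to -68.3 kcal/mol, the cyanomethyl member's to -70.4 kcal/mol, so that the cyanomethyl member lies 2.1 kcal/mol lower.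

The cyanomethyl member's reaction energy less the phenoxy member's equals the energy of an exchange on paper, in which the cyanomethyl member's reaction runs forwards and the phenoxy member's backwards.

On going from the gas phase to the conductor-like model of toluene the reaction energy of the phenoxy member shifts by +0.3 kcal/mol, the one of the cyanomethyl member by 0.0 kcal/mol; with its sign, the difference is -1.8 kcal/mol before and -2.1 kcal/mol after the change, 0.3 kcal/mol apart.

For this class the count runs over 328 pairs, which draw on 315 reactions: a reaction energy shifts by 0.3 kcal/mol in the median, a difference by 0.2 kcal/mol (sizes only); eight in ten differences change by 0.3 kcal/mol at most; 225 pairs can be ranked in the gas phase, and in the conductor-like model of toluene the ranking is unchanged in 220, reversed in none and lost, as too close, in 5; this pair is one of the pairs counted for the class.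

If a further pair from the class is to be judged, the difference in the gas phase is kept as the estimate in the conductor-like model of toluene, with 0.3 kcal/mol either way covering eight cases out of ten; the ranking is kept in 220 of 225 ranked pairs; single reaction energies are shifted more, but less than twice as much: 0.3 kcal/mol against 0.2 kcal/mol in the median; agreement between the two settings is counted; the accuracy of the continuum model is a separate matter.

This pair: a change of 0.3 kcal/mol in the difference, within the 0.3 kcal/mol that covers eight pairs in ten; the ranking is the same both times: the cyanomethyl member lies lower in the gas phase and in the conductor-like model of toluene.

How often such an estimate holds was counted on some computed cases of the class; for further cases it may hold less often.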